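Notes to self on the methyl shift in `[H]/N=[C:3](/N)[N+:2](C)([CH3:6])[O-:5]`, which gives `[H]/N=C(/N)N(C)OC`.

The forecaster thought at once of a methyl group hopping from the quaternary nitrogen to the neighbouring oxide oxygen. Read off the drawn structures: C6-N2 breaks, C6-O5 forms, and the formal charges on N2 and O5 are gone in the product. The reacting atoms N2, O5 and C6 form a ring of three atoms at the transition state.

On the barrier, the forecaster reasoned that a three-membered shift of a saturated carbon would be electronically unfavourable. It pictured the saddle point as something like a methyl radical beside a nitroxide-like fragment, and it expected both partial bonds to be long. The forecaster argued that methyl should be a poor migrating group because it would have no stabilisation as a radical. It then expected the amidine carbon C3 to bring the barrier down somewhat, since the lone pair or spin emerging on N2 could conjugate with the carbon-nitrogen double bond. The forecaster assumed that the reactant would lack that conjugation and would be destabilised by its charge separation. Against this, the forecaster thought that an internal contact between the amino group and the oxide oxygen might stabilise the reactant.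

On the position, the forecaster reasoned that removing the charge separation should release a lot of energy, so that the saddle point should sit close to the reactant. It expected the forming contact to have closed only a small share of its total shortening, and it guessed an early transition state.

Bond orders (Wiberg, IAO basis) and IAO charges are ours, at B3LYP-D3(BJ)/def2-SVP on the geometries of the RGD1 data set. The saddle point and the energies are that set's own: electronic energies at B3LYP-D3/TZVP in the gas phase, each side as the set optimised it. The set assigned the saddle point to this reaction with a trained classifier, and it reports no path followed from it at a DFT level.

Geometry before energies. For the forming bond the optimised saddle point has C6-O5 at 1.92 Å at the transition state. The forecast of 2.05 Å for C6-O5 was 0.13 Å too long, which counts as a hit. The breaking bond comes out with C6-N2 at 1.85 Å. On that second distance, the forecast of 2.02 Å for C6-N2 was 0.17 Å too long.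

Next, the bond orders in the three-membered ring. The analysis shows a C6-O5 bond order of 0.40 and a C6-N2 bond order of 0.47. The bond from N2 to the amidine carbon is worth noting beside them, with an N2-C3 bond order of 0.97. Expressed as shares: C6-O5 has made 39% of its change in bond order, and C6-N2 has made 51% of its change in bond order. On average the two forming and breaking bonds stand at 45% of their change in bond order. As to where the saddle point stands between the two sides, the blind forecast that the transition state would be early does not hold: this is a central transition state.

Now the energies. The step has a reaction energy that comes to -10.8 kcal/mol. For the way back the calculation finds a 69.7 kcal/mol reverse barrier above the product. In the forward direction there is a barrier of 58.9 kcal/mol above the reactant. For the height of the climb, the blind forecast of 38.0 kcal/mol for the barrier was 20.9 kcal/mol too low.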